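How high is the barrier of the step below, how long is the breaking bond at the transition state, and where along the path does that transition state lie?

The forecaster could see the structures, the bonds that change, the level and the medium, but it could see no number from the calculation. The reaction as drawn is `C[C:8]1(C)[CH:7]=[C:5](C(F)F)[CH:4]=[CH:2][S:1]1>>C[C:8](C)=[CH:7]/[C:5](C(F)F)=[CH:4]\[CH:2]=[S:1]`. The step drawn here, read from left to right, is a six-electron ring opening of a 2H-thiopyran, in which the bond from sulfur to the saturated ring carbon breaks, to an open-chain thiocarbonyl compound with a cis middle double bond.

The reactant holds a ring of six atoms. Its saturated corner, C8, bears two methyl groups, and C5 bears the difluoromethyl group. S1 is bonded to both C8 and C2. S1-C8 is the bond that breaks. As drawn, S1-C2, C8-C7 and C5-C4 each rise to a double bond, while C7-C5 and C4-C2 each drop to a single bond.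

The forecaster argued that the two methyl groups on C8 would weaken S1-C8. It reasoned that they would also stabilise the new alkene between C7 and C8. Both effects should lower the barrier. The forecaster judged sulfur a poor partner for a carbon-sulfur double bond. It reasoned that the weak pi bond between S1 and C2 would leave the open product considerably above the ring. The forecaster concluded that the barrier would stand above that of the analogous oxygen ring, and it guessed a definite figure. The forecaster pictured S1-C8 at the transition state as well stretched yet short of the open-chain separation. It guessed a definite length for that bond. It judged that length to be roughly midway through the geometric change and concluded that the transition state would be central.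

Now to the calculation, beginning with its energies. The level is B3LYP-D3(BJ)/def2-SVP in the gas phase, the energies are given in free energy (low modes after Grimme, 1 atm) and a barrier is counted from the minimum at the reactant end of the path, unless something else is named. The calculation gives a barrier of 21.7 kcal/mol at B3LYP-D3(BJ)/def2-SVP in the gas phase, in free energy (low modes after Grimme, 1 atm), above the minimum at the reactant end of the path. The blind forecast of 29.0 kcal/mol for the barrier in free energy (low modes after Grimme, 1 atm) above the minimum at the reactant end of the path at B3LYP-D3(BJ)/def2-SVP in the gas phase lies 7.3 kcal/mol over the calculated value. The step as a whole carries a reaction energy of 16.0 kcal/mol at B3LYP-D3(BJ)/def2-SVP in the gas phase, in free energy (low modes after Grimme, 1 atm), between the minima at the two ends of the path.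

The saddle point that connects the two ends has a single imaginary frequency of 257i cm-1. Along the path the bonds change in one stage.

The geometry of the breaking bond is the next item. For this bond, the computed structures have S1-C8 at 1.87 Å at the reactant end of the path and S1-C8 at 2.62 Å at the transition state. The forecast of 2.35 Å for S1-C8 is 0.27 Å shorter than the calculated value.

The remaining question concerns the electrons and the bonds of the ring, and here the bond orders are of Wiberg's kind, in the IAO basis and the charges are IAO charges. At sulfur the path shows a charge of 0.17 e on S1 at the reactant end of the path and a charge of -0.04 e on S1 at the transition state. At the other end of the breaking bond it shows a charge of -0.01 e on C8 at the reactant end of the path and a charge of 0.13 e on C8 at the transition state.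

The saddle point itself carries S1-C8 with a bond order of 0.29. Beside it stand S1-C2 with a bond order of 1.56, C8-C7 with a bond order of 1.45 and C5-C4 with a bond order of 1.41. Then come C7-C5 with a bond order of 1.34 and C4-C2 with a bond order of 1.37. S1-C8 stands at 72% of its change in bond order. On the position along the path, the blind forecast that the transition state would be central does not hold: the transition state is late. On the same geometries the more reliable ωB97M-V/def2-TZVP puts this step's barrier 8.1 kcal/mol higher than B3LYP-D3(BJ)/def2-SVP does. ωB97M-V/def2-TZVP also gives this step a reaction energy of +21.9 kcal/mol in free energy.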